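`COC(=O)[CH:5]=[N+:4]=[N-:3].CC[C:1](C)=[S:6]`

C5-S6 forms, N3-C1 forms, C5-N4 drops to a single bond, S6-C1 drops to a single bond: `COC(=O)[CH:5]=[N+:4]=[N-:3].CC[C:1](C)=[S:6]>>CC[C@:1]1(C)[N:3]=[N:4][C@H:5](C(=O)OC)[S:6]1`. The step drawn here, read from left to right, is a 1,3-dipolar cycloaddition of a diazo compound to a thiocarbonyl group. The diazo partner is methyl diazoacetate, `COC(=O)[CH:5]=[N+:4]=[N-:3]`. Its chain of three atoms runs C5, N4, N3. C5 carries one hydrogen and the methyl ester group and is double-bonded to N4. N4 bears the formal positive charge, and the terminal atom N3 bears the formal negative charge. The other partner is the thiocarbonyl compound `CC[C:1](C)=[S:6]`. Its C1 carries a methyl group and an ethyl group and is double-bonded to S6. Each end of the diazo chain binds one end of the thiocarbonyl group, C5 to sulfur and N3 to carbon. The product, `CC[C@:1]1(C)[N:3]=[N:4][C@H:5](C(=O)OC)[S:6]1`, is a neutral ring of five atoms with its formal charges gone. C1 now bears the methyl group, the ethyl group, S6 and N3. C5 now bears its hydrogen, the ester group, S6 and N4. Both carbons are stereocentres as drawn. One level throughout, B3LYP-D3(BJ)/def2-SVP, geometries and harmonic frequencies included; 298.15 K, ideal gases at 1 atm each; in this class two molecules meet at the saddle point; each barrier is taken from the separated molecules. To reach a free energy of activation the electronic barrier is corrected for zero-point energy, for thermal enthalpy and, through minus the temperature times its change, for entropy. A correction of +15.6 kcal/mol leads from this step's barrier of 5.0 kcal/mol in electronic energy to 20.6 kcal/mol in free energy. +14.7 kcal/mol is the entropy term by itself: where two molecules moved and turned freely, one unit does so at the saddle point, and the rest has become vibration. 44 steps counted for the class: a median correction of +14.4 kcal/mol, four in five between +13.7 kcal/mol and +14.9 kcal/mol; this step's correction lies over that range. A margin of 0.7 kcal/mol around the electronic barrier plus 14.4 kcal/mol took in at least four in five of these steps: keep it for a further step. Tried on this step: 5.0 kcal/mol and 14.4 kcal/mol add up to 19.4 kcal/mol; the calculation gives 20.6 kcal/mol: 1.2 kcal/mol off, outside the margin.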